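Notes to self on the hydrogen shift in `O=C1NC[C@H:5]2C[N:9]12`. Start with what sits around the reacting atoms. C5 is a ring carbon that carries H5, and it is bonded directly to N9. Both atoms belong to a three-membered ring, closed by one methylene group. They also belong to a five-membered ring, where N9 is attached to the carbonyl carbon and C5 to a methylene group that leads on to the ring nitrogen bearing its own hydrogen. N9 has three bonds to carbon and no hydrogen.

The product is `O=C1NC[C-:5]2C[NH+:9]12`. Reading the two drawings against each other: C5-H5 breaks and N9-H5 forms, so H5 moves from one atom to its direct neighbour. The skeleton is drawn unchanged. C5 ends with a formal negative charge and N9 with a formal positive charge, on adjacent atoms.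

Questions to keep in view. How high is the barrier for this shift? How does the product end of the path stand against the reactant end? And how does each number differ once other levels are put on the same set of optimised structures?

Convention before any energy: the level is B3LYP-D3(BJ)/def2-SVP in the gas phase and the energies are given in electronic energy, unless something else is named; a barrier is counted from the minimum at the reactant end of the path.

For the geometry's own level, the calculation finds a barrier in electronic energy above the minimum at the reactant end of the path at B3LYP-D3(BJ)/def2-SVP in the gas phase that comes to 67.6 kcal/mol. Across the whole step it yields a reaction energy in electronic energy between the minima at the two ends of the path at B3LYP-D3(BJ)/def2-SVP in the gas phase that comes to 48.5 kcal/mol.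

Next the single points. Leaving the dispersion term away, I get a barrier in electronic energy above the minimum at the reactant end of the path at B3LYP/def2-SVP//B3LYP-D3(BJ)/def2-SVP in the gas phase that comes to 68.2 kcal/mol. As for the shift, set against B3LYP-D3(BJ)/def2-SVP, B3LYP/def2-SVP//B3LYP-D3(BJ)/def2-SVP moves the barrier, counted from the minimum at the reactant end of the path, by 0.5 kcal/mol, which counts as about the same, both in electronic energy in the gas phase. The matching value for the whole step is a reaction energy in electronic energy between the minima at the two ends of the path at B3LYP/def2-SVP//B3LYP-D3(BJ)/def2-SVP in the gas phase that comes to 49.1 kcal/mol.

Then the remaining level, for which the computed result is a barrier in electronic energy above the minimum at the reactant end of the path at M06-2X/def2-TZVP//B3LYP-D3(BJ)/def2-SVP in the gas phase that comes to 69.8 kcal/mol. Between the ends of the path this level has a reaction energy in electronic energy between the minima at the two ends of the path at M06-2X/def2-TZVP//B3LYP-D3(BJ)/def2-SVP in the gas phase that comes to 48.7 kcal/mol. For the barrier shift, set against B3LYP-D3(BJ)/def2-SVP, M06-2X/def2-TZVP//B3LYP-D3(BJ)/def2-SVP raises the barrier, counted from the minimum at the reactant end of the path, by 2.2 kcal/mol, both in electronic energy in the gas phase.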